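Student: How high is the barrier of this step, and what does its transition state look like?

Tutor: Let us begin with what a forecaster could see before anything was calculated, and what stayed hidden. It had no number from the calculation, no energy, no length, no bond order. It did have the structures, the bonds that change, the level, the medium and the question. The step as drawn is `C/[N:3]=[N+:7](\C)[N-:8]C(=O)C(F)F.Cl[C:2]#[CH:4]>>C[N:3]1[N:7](C)[N:8](C(=O)C(F)F)[C:2](Cl)=[CH:4]1`. As drawn, from left to right, this step is a 1,3-dipolar cycloaddition of an azimine to an alkyne. Partner A is `C/[N:3]=[N+:7](\C)[N-:8]C(=O)C(F)F`, which bears N3, N7 and N8, and partner B is `[CH:4]#[C:2]Cl`, which bears C2 and C4.

Read the drawing slowly. In partner A, a chain of three nitrogens runs N3, N7, N8. N3 bears a methyl group and is doubly bonded to N7. N7 bears a second methyl group and the positive formal charge. N8 bears the negative formal charge and the difluoroacetyl group. Partner B is an alkyne with chlorine on C2 and hydrogen on C4. Two bonds form, N3-C4 and N8-C2. They tie the two ends of the nitrogen chain to the two ends of the alkyne. A five-membered ring closes, and C2 and C4 stay joined by a double bond inside it, while N3-N7 drops from a double to a single bond.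

From these structures the forecaster reasoned that the difluoroacetyl group would pull electron density out of N8. It expected that pull to temper the nucleophilic end and to raise the barrier. It reasoned that going from the complex to a single cyclic transition state should add an entropic cost to the free energy barrier. The chlorine on C2 should make that carbon the electron-poor end of the alkyne, and the forecaster inferred that N8-C2 would be the shorter contact at the transition state. The methyl groups on N3 and N7 were thought to hold back the N3-C4 approach. The forecaster pictured an alkyne only partly bent, and it expected a central transition state with both new bonds still over their final lengths. From these lines a barrier and a length for each new bond were guessed.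

Now turn to the calculation, and take the geometry of the saddle point before any energy. The optimised structure has a single imaginary frequency of 370i cm-1. Turning to the atoms that move in it, of the stretching of the two forming bonds in the imaginary mode, N3-C4 makes up 47%, and of the stretching of the two forming bonds in the imaginary mode, N8-C2 makes up 53%.

Take the contact at the methyl-bearing end of the chain: the transition state has N3-C4 measuring 2.11 Å at the transition state. The forecast of 2.35 Å for N3-C4 was 0.24 Å too long. At the other end of the chain the structure shows N8-C2 measuring 2.26 Å. The forecast of 2.05 Å for N8-C2 was 0.21 Å too short. The ring at the other end of the path has N3-C4 measuring 1.40 Å at the product end of the path and N8-C2 measuring 1.44 Å.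

A second measure of the same contacts helps here: the bond orders are of Wiberg's kind, in the IAO basis and the charges are IAO charges, at B3LYP-D3(BJ)/def2-SVP. The forming bonds appear as N3-C4 with a bond order of 0.34 at the transition state and N8-C2 with a bond order of 0.25. Beside them stand N3-N7 with a bond order of 1.35, C4-C2 with a bond order of 2.45 and N7-N8 with a bond order of 1.25. Along the path the bonds change in one stage. Set against the whole path, N3-C4 has made 30% of its change in bond order at the transition state, and N8-C2 has made 25% of its change in bond order. The two forming bonds have made 28% of their change in bond order on average. The blind forecast that the transition state would be central does not hold: the saddle point is early.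

The orbitals of the two partners can be compared across two gaps: the gap from the HOMO of partner A to the LUMO of partner B at B3LYP-D3(BJ)/def2-SVP, 7.7 eV, is larger than the gap from the HOMO of partner B to the LUMO of partner A at B3LYP-D3(BJ)/def2-SVP, 5.4 eV.

Only now do energies enter, and the question becomes what the step pays for. For what follows, energies are given in free energy (low modes after Grimme, 1 M) at ωB97M-V/def2-TZVP//B3LYP-D3(BJ)/def2-SVP in the gas phase, unless something else is named, and a barrier is counted from the complex of the two partners. Forcing the partners into their shapes at the saddle point has a price: the electronic distortion energy of partner B at B3LYP-D3(BJ)/def2-SVP in the gas phase, 11.2 kcal/mol, is larger than that of partner A, 8.9 kcal/mol. Working the other way is an electronic interaction energy of -12.4 kcal/mol between the two distorted partners at the transition state at B3LYP-D3(BJ)/def2-SVP in the gas phase. The 8.9 kcal/mol of electronic energy to distort partner A, the 11.2 kcal/mol of electronic energy to distort partner B and the electronic interaction energy of -12.4 kcal/mol between them add up to the barrier of 7.7 kcal/mol in electronic energy above the separated molecules at B3LYP-D3(BJ)/def2-SVP in the gas phase. Seen from end to end, the step has a -48.7 kcal/mol reaction energy in free energy (low modes after Grimme, 1 M) between the minima at the two ends of the path at ωB97M-V/def2-TZVP//B3LYP-D3(BJ)/def2-SVP in the gas phase. That leaves the height you asked about, and the step has an 18.5 kcal/mol barrier in free energy (low modes after Grimme, 1 M) above the complex of the two partners at ωB97M-V/def2-TZVP//B3LYP-D3(BJ)/def2-SVP in the gas phase. The blind forecast of 24.0 kcal/mol for the barrier in free energy (low modes after Grimme, 1 M) above the complex of the two partners at ωB97M-V/def2-TZVP//B3LYP-D3(BJ)/def2-SVP in the gas phase was 5.5 kcal/mol too high.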